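Reading this as someone who plans syntheses, I start with what both paths begin from and what they must do. The reactant is `C[C:9](=[CH2:6])[O:4][CH2:2]/[CH:5]=[CH:8]/C1CCCC1`. Its oxygen O4 is bonded on one side to C9, which carries a methyl group and a double bond to the methylene carbon C6. On the other side O4 is bonded to the methylene carbon C2, which is joined to C5, and C5 has a double bond to C8. C8 carries the cyclopentyl ring.

Both paths make and break the same bonds. C6-C8 forms and O4-C2 breaks. Around them, C9-O4 rises to a double bond and C2-C5 rises to a double bond, while C6-C9 drops to a single bond and C5-C8 drops to a single bond. On each path the reacting atoms form a ring of six atoms at the transition state. The paths part in the shape of that ring, a boat on one and a chair on the other; as drawn, the boat path ends in `[CH2:2]=[CH:5][C@H:8]([CH2:6][C:9](C)=[O:4])C1CCCC1` and the chair path in `[CH2:2]=[CH:5][C@@H:8]([CH2:6][C:9](C)=[O:4])C1CCCC1`. These two products are mirror images, differing only in the configuration at C8, and since the reactant is achiral, each path gives both.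

That leaves plain questions. How long are the forming and the breaking bond at each transition state? How far has each one come? How high is each barrier?

Take the boat path. Its optimised saddle point has 2.43 Å for C6-C8 and 1.98 Å for O4-C2 at the boat transition state. For the progress of these bonds, by bond order is meant the Wiberg bond order in the IAO basis, at B3LYP-D3(BJ)/def2-SVP. On this path, C6-C8 has made 30% of its change in bond order at the boat transition state, and O4-C2 has made 59% of its change in bond order.

Now the chair path. Its saddle point has 2.34 Å for C6-C8 and 1.92 Å for O4-C2 at the chair transition state. Here, C6-C8 has made 32% of its change in bond order, and O4-C2 has made 54% of its change in bond order.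

With both geometries in hand, the next question is the height of each barrier. Energies are given in electronic energy at ωB97M-V/def2-TZVP//B3LYP-D3(BJ)/def2-SVP in the gas phase, unless something else is named, and a barrier is counted from the reactant at its lowest located minimum. In the calculation, going from the chair path to the boat path raises the barrier in electronic energy above the reactant at its lowest located minimum at ωB97M-V/def2-TZVP//B3LYP-D3(BJ)/def2-SVP in the gas phase by 2.9 kcal/mol, from 32.7 kcal/mol to 35.6 kcal/mol. On that basis, the chair path is favoured over the boat path, of the paths computed. The calculation also carries a second pair of barriers, and there the barrier in electronic energy above the reactant at its lowest located minimum at B3LYP-D3(BJ)/def2-SVP in the gas phase on the boat path, 29.2 kcal/mol, is higher than that on the chair path, 27.2 kcal/mol. As for the two products, the calculation finds that the reaction energy in electronic energy between the separate, relaxed molecules of the two sides at ωB97M-V/def2-TZVP//B3LYP-D3(BJ)/def2-SVP in the gas phase on the chair path, -17.9 kcal/mol, and that on the boat path, -17.9 kcal/mol, are about the same.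

Back to the two saddle points, one question at a time. Where do they stand along the path? The transition state is central in both paths. Which of the two bonds has come further on each path? At the boat transition state, C6-C8 is less advanced than O4-C2, and at the chair transition state, C6-C8 is less advanced than O4-C2. How does the forming bond compare in progress between the paths? The share of its change in bond order that C6-C8 has made at the chair transition state, 32%, and that at the boat transition state, 30%, are about the same. And the breaking bond in length? O4-C2 at the chair transition state, 1.92 Å, is shorter than that bond at the boat transition state, 1.98 Å. The forming bond in length comes next: C6-C8 at the boat transition state, 2.43 Å, is longer than that bond at the chair transition state, 2.34 Å.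

Does the barrier go along with the C6-C8 distance at the transition state here?

In this pair the lower barrier in electronic energy above the reactant at its lowest located minimum at ωB97M-V/def2-TZVP//B3LYP-D3(BJ)/def2-SVP in the gas phase goes with the shorter C6-C8 distance at the transition state.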